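`N#CC/[CH:6]=[CH:8]/[CH2:2][B:4](Cl)Cl>>N#CC[C@H:6]([CH:8]=[CH2:2])[B:4](Cl)Cl`

`CCC/[CH:6]=[CH:8]/[CH2:2][B:4](Cl)Cl>>CCC[C@H:6]([CH:8]=[CH2:2])[B:4](Cl)Cl`

Each of the two reactions drawn here, read from left to right, is a 1,3-borotropic shift of an allylboron compound.

The single change between the two structures is the group on C6: a cyanomethyl group in the cyanomethyl member, a propyl group in the propyl member. The rest of the two molecules is drawn alike. Each reactant has a chain of three carbons, C2, C8 and C6, with a double bond between C8 and C6. The boron atom B4 carries two chlorine atoms and is bonded to the methylene carbon C2. In both reactions B4-C6 forms and B4-C2 breaks. C2-C8 rises to a double bond, and C8-C6 drops to a single bond. The varied group sits directly on C6, the atom that gains the bond to boron. In each product, C6 is a stereocentre bearing B4, one hydrogen, the varied group and C8, and C8 and C2 make up a terminal vinyl group.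

For either member a barrier is the height above the reactant at its lowest located minimum; both kinds of energy rest on the geometries computed at B3LYP-D3(BJ)/def2-SVP, and the harmonic frequencies are computed there too; the level and the medium stay the same throughout: B3LYP-D3(BJ)/def2-SVP, in the gas phase; no lower barrier is named where the two lie within 1.0 kcal/mol; zero-point-corrected means that the zero-point energy of the harmonic vibrations is added to the electronic energy.

In electronic energy one finds a barrier of 24.7 kcal/mol for the cyanomethyl member and of 23.0 kcal/mol for the propyl member; the gap is 1.7 kcal/mol, and the lower barrier is the propyl member's.

In the zero-point-corrected energy, the cyanomethyl member has a barrier of 24.7 kcal/mol and the propyl member one of 23.0 kcal/mol: the propyl member has the lower barrier, by 1.7 kcal/mol.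

The barriers move by 0.0 kcal/mol for the cyanomethyl member and by 0.0 kcal/mol for the propyl member between electronic energy and the zero-point-corrected energy: taken as the propyl member's barrier less the cyanomethyl member's, the gap is -1.7 kcal/mol before the change and after, the same to the tenth.

With 130 pairs of 95 reactions of this class counted, the median size of a barrier's move is 0.5 kcal/mol, that of a gap's move 0.3 kcal/mol; 0.6 kcal/mol or less is the move of eight gaps in ten; the order that is called in electronic energy, in 88 pairs, stands in the zero-point-corrected energy in 72, is turned round in none and is too close to call in 16; this pair is one of those counted.

With a further pair of the class in view, the gap in the zero-point-corrected energy is usually found within 0.6 kcal/mol of the gap in electronic energy; against a gap's 0.3 kcal/mol, a barrier's own median move is 0.5 kcal/mol: more, but not twice as much; what is counted is what the change of the kind of energy does to a pair's gap, not the error of the harmonic treatment.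

Here the gap moves by 0.0 kcal/mol, which is within the allowance of 0.6 kcal/mol; and the order stands: the lower barrier is the propyl member's in electronic energy and in the zero-point-corrected energy.

How often such an estimate holds was counted on some computed cases of the class; for further cases it may hold less often.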